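`N#CC[C:9](=[O:8])[CH:6]=[C:7]=[O:2].CS(=O)(=O)/[N:5]=[CH:3]/C`

Two bonds have to be made, O8-C3 and C7-N5, in the reaction `N#CC[C:9](=[O:8])[CH:6]=[C:7]=[O:2].CS(=O)(=O)/[N:5]=[CH:3]/C>>CS(=O)(=O)[N:5]1[C:7](=[O:2])[CH:6]=[C:9](CC#N)[O:8][C@H:3]1C`.

The step drawn here, read from left to right, is a [4+2] cycloaddition of an alpha-oxoketene with an imine to a 2,3-dihydro-1,3-oxazin-4-one.

What does each molecule on the left bring to these bonds? The left-hand molecule is an open chain. C7 is its ketene carbon, double-bonded to both O2 and C6. C6 carries one hydrogen and is joined by a single bond to C9, a ketone carbon double-bonded to O8. C9 also bears a cyanomethyl group. The other molecule is an imine. Its carbon, C3, carries a methyl group and one hydrogen and is double-bonded to N5, and N5 bears a methanesulfonyl group.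

What stands on the right? The two molecules have become one, and it contains a six-membered ring with one oxygen and one nitrogen in it. The ring runs from N5 through C7, C6, C9, O8 and C3 back to N5.

Which bonds have to give way? No pair of atoms comes apart in this step. C3-N5 drops to a single bond, O8-C9 drops to a single bond, and C6-C7 drops to a single bond. C9-C6 rises to a double bond.

What sits at the reacting atoms in the product? N5 now has three neighbours: C3, C7 and the sulfur of the methanesulfonyl group. C7 is the carbonyl carbon of an amide, and C6 keeps its hydrogen. C3 is bonded to O8, N5, the methyl group and one hydrogen, and it is drawn as a stereocentre with a defined configuration.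

The geometries come from B3LYP-D3(BJ)/def2-SVP and stay the same at both levels; the energies are electronic, in the gas phase; a reaction energy is the difference between the separate, relaxed molecules of the two sides.

This step's reaction energy reads -37.2 kcal/mol at B3LYP-D3(BJ)/def2-SVP and -31.5 kcal/mol at ωB97M-V/def2-TZVP; the shift is +5.7 kcal/mol.

In this class, with 40 steps counted, shifts run from +2.3 kcal/mol to +6.3 kcal/mol in eight cases of ten, with a median of +5.5 kcal/mol; this step is among those counted and lies inside that span.

With a further step of this class in hand, the estimate of the reaction energy at ωB97M-V/def2-TZVP is the value at B3LYP-D3(BJ)/def2-SVP plus 5.5 kcal/mol, usually to within 3.2 kcal/mol (how far that span reaches from its median); the margin is on the shift between the two levels alone, not on how accurate either level is.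

Applied to this step, the rule turns -37.2 kcal/mol into -31.7 kcal/mol (plus 5.5 kcal/mol), where ωB97M-V/def2-TZVP gives -31.5 kcal/mol; the difference, 0.2 kcal/mol, is inside the margin.

How often such an estimate holds was counted on some computed cases of the class; for further cases it may hold less often.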